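Here is the step in front of you: `CC[C:2](CC)([CH2:4]C(F)(F)F)[S@:3](C)=[O:6]>>CC[C:2](CC)=[CH:4]C(F)(F)F.C[S:3][OH:6]`. What sits on the reacting atoms? C2 carries two ethyl groups and the sulfur S3, and S3 in turn carries a methyl group and O6. Next door, C4 carries the trifluoromethyl group and H4. The step drawn here, read from left to right, is a sulfoxide syn elimination.

What must happen to get from left to right? Read it off the labels. H4 leaves C4, so H4-C4 breaks, and it ends up on O6, where H4-O6 forms as a new bond. C2-S3 breaks as well, C4-C2 rises to a double bond, and S3-O6 drops to a single bond. On the right you have two molecules: an alkene carrying the trifluoromethyl group, and a small molecule in which S3 keeps its methyl group and O6 holds the former H4.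

The saddle point between these two sides and the minima on both sides were optimised at B3LYP-D3(BJ)/def2-SVP in the gas phase. Every other level you meet today is a single point on those geometries. Two questions are open. What does going to another level do to the barrier? And how high is the barrier at each level?

For all that comes next, energies are given in electronic energy at B3LYP-D3(BJ)/def2-SVP in the gas phase and a barrier is counted from the reactant at its lowest located minimum, unless something else is named.

Take the shifts before the barriers. Keep the functional of the geometry's level and swap the basis set: what happens? From B3LYP-D3(BJ)/def2-SVP to B3LYP-D3(BJ)/6-31G(d)//B3LYP-D3(BJ)/def2-SVP the barrier, counted from the reactant at its lowest located minimum, rises by 2.6 kcal/mol; both barriers are in electronic energy in the gas phase. Now swap functional and basis set at once: what then? From B3LYP-D3(BJ)/def2-SVP to PBE0-D3(BJ)/def2-TZVP//B3LYP-D3(BJ)/def2-SVP the barrier, counted from the reactant at its lowest located minimum, rises by 6.8 kcal/mol; both barriers are in electronic energy in the gas phase.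

Now the barriers themselves, level by level. With the saddle point and the minima on both sides kept as optimised at B3LYP-D3(BJ)/def2-SVP, the barrier in electronic energy above the reactant at its lowest located minimum in the gas phase comes to 20.5 kcal/mol at B3LYP-D3(BJ)/def2-SVP, 23.1 kcal/mol at B3LYP-D3(BJ)/6-31G(d) and 27.3 kcal/mol at PBE0-D3(BJ)/def2-TZVP.

What about the two sides as separate molecules? At the geometry's own level, the calculation assigns the step a 12.2 kcal/mol reaction energy between the separate, relaxed molecules of the two sides, in electronic energy at B3LYP-D3(BJ)/def2-SVP in the gas phase. With the other basis set, the step carries a 14.1 kcal/mol reaction energy between the separate, relaxed molecules of the two sides, in electronic energy at B3LYP-D3(BJ)/6-31G(d)//B3LYP-D3(BJ)/def2-SVP in the gas phase. With the other functional and basis set, you get an 18.8 kcal/mol reaction energy between the separate, relaxed molecules of the two sides, in electronic energy at PBE0-D3(BJ)/def2-TZVP//B3LYP-D3(BJ)/def2-SVP in the gas phase.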